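What is actually on the page? The reaction as drawn is `N#C[C:3]1=[C:5](c2ccoc2)[O:4][C:1](=[O:9])[C:6]1=[O:8]>>N#C[C:3]([C:5](c1ccoc1)=[O:4])=[C:6]=[O:8].[C-:1]#[O+:9]`. On the left stands a five-membered ring of C1, C6, C3, C5 and O4. C1 carries the carbonyl oxygen O9 and is bonded to the ring oxygen O4 and to C6. C6 carries O8 and is bonded to C3. C3 bears the cyano group, and C5 bears the furan ring. On the right, C1 and O9 stand alone, and C3 carries the cyano group, the carbonyl carbon C5 and the ketene carbon C6.

Two bonds break, O4-C1 and C1-C6. O4-C5 rises to a double bond, C3-C5 drops to a single bond, C6-C3 rises to a double bond, and C1-O9 rises to a triple bond. The step drawn here, read from left to right, is a loss of carbon monoxide from a furan-2,3-dione to an alpha-oxoketene.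

The drawing settles which bonds change, and that is all it settles. How high is the saddle point between the two ends? What does that height depend on? And where does the step finish, measured from its start?

A height needs stated terms: here the level is ωB97M-V/def2-TZVP//B3LYP-D3(BJ)/def2-SVP in the gas phase, energies are told in electronic energy and a barrier is measured from the reactant at its lowest located minimum, save where something else is named. On those terms the calculation finds a barrier that comes to 29.4 kcal/mol in electronic energy above the reactant at its lowest located minimum at ωB97M-V/def2-TZVP//B3LYP-D3(BJ)/def2-SVP in the gas phase.

Is that figure a property of the saddle point alone, or also of the method? In the calculation, one set of structures, the saddle point and the minima on both sides as optimised at B3LYP-D3(BJ)/def2-SVP, gives a barrier in electronic energy above the reactant at its lowest located minimum in the gas phase of 32.3 kcal/mol at B3LYP-D3(BJ)/def2-SVP, 39.5 kcal/mol at PBE0-D3(BJ)/def2-SVP, 31.3 kcal/mol at ωB97X-D/6-311+G(d,p), 32.4 kcal/mol at ωB97X-D/def2-TZVP and 29.4 kcal/mol at ωB97M-V/def2-TZVP.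

A sceptic wants the differences spelled out as well, each against the level that produced the geometries. With B3LYP-D3(BJ)/def2-SVP as the reference, PBE0-D3(BJ)/def2-SVP//B3LYP-D3(BJ)/def2-SVP gives a barrier, counted from the reactant at its lowest located minimum, that is 7.2 kcal/mol higher, in electronic energy in the gas phase. A second comparison uses the same reference. With B3LYP-D3(BJ)/def2-SVP as the reference, ωB97X-D/6-311+G(d,p)//B3LYP-D3(BJ)/def2-SVP moves the barrier, counted from the reactant at its lowest located minimum, by no more than 1.0 kcal/mol, in electronic energy in the gas phase: the two values count as about the same. Then comes the last comparison of levels. With B3LYP-D3(BJ)/def2-SVP as the reference, ωB97X-D/def2-TZVP//B3LYP-D3(BJ)/def2-SVP moves the barrier, counted from the reactant at its lowest located minimum, by no more than 0.1 kcal/mol, in electronic energy in the gas phase: the two values count as about the same.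

So far the molecule has had nothing around it. What does a surrounding medium do to the number? Take one solvent with two continuum models. At B3LYP-D3(BJ)/def2-SVP, in electronic energy, a conductor-like polarizable continuum model of toluene in place of the gas phase raises the barrier, counted from the reactant at its lowest located minimum, by 2.2 kcal/mol. With its second model, at B3LYP-D3(BJ)/def2-SVP, in electronic energy, the SMD (solvation model based on density) continuum model of toluene in place of the gas phase raises the barrier, counted from the reactant at its lowest located minimum, by 3.5 kcal/mol. A further solvent gets the same pair of treatments. At B3LYP-D3(BJ)/def2-SVP, in electronic energy, a conductor-like polarizable continuum model of acetonitrile in place of the gas phase raises the barrier, counted from the reactant at its lowest located minimum, by 4.2 kcal/mol. With its second model, at B3LYP-D3(BJ)/def2-SVP, in electronic energy, the SMD (solvation model based on density) continuum model of acetonitrile in place of the gas phase raises the barrier, counted from the reactant at its lowest located minimum, by 5.8 kcal/mol.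

One question remains: where does the step lead? The step shows a reaction energy of 23.8 kcal/mol in electronic energy between the minima at the two ends of the path at B3LYP-D3(BJ)/def2-SVP in the gas phase. The path ends with a reaction energy of 15.6 kcal/mol in electronic energy between the minima at the two ends of the path at ωB97M-V/def2-TZVP//B3LYP-D3(BJ)/def2-SVP in the gas phase.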